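Let us start with the frontier orbital energies of the two molecules on the board, in `C/[C:7](C1OCCO1)=[S+:6]\[O-:9].N#CC[C:5]#[CH:3]>>C[C@:7]1(C2OCCO2)[S:6][O:9][C:5](CC#N)=[CH:3]1`. The step drawn here, read from left to right, is a 1,3-dipolar cycloaddition of a sulfine (a thiocarbonyl oxide) to an alkyne. This sulfine has two forms, and this step starts from the one with the larger group on carbon across from the oxygen; its barrier and reaction energy count from that form alone. Partner A is `C/[C:7](=[S+:6]\[O-:9])C1OCCO1`, which bears S6, C7 and O9, and partner B is `[CH:3]#[C:5]CC#N`, which bears C3 and C5. For partner A we write down the HOMO of partner A at -6.6 eV at B3LYP-D3(BJ)/def2-SVP and the LUMO of partner A at -2.0 eV at B3LYP-D3(BJ)/def2-SVP. Beside them, for partner B, go the HOMO of partner B at -8.1 eV at B3LYP-D3(BJ)/def2-SVP and the LUMO of partner B at 0.0 eV at B3LYP-D3(BJ)/def2-SVP. Which partner's filled orbital meets which empty one? Of the two pairings, the gap from the HOMO of partner A to the LUMO of partner B at B3LYP-D3(BJ)/def2-SVP, 6.7 eV, is larger than the gap from the HOMO of partner B to the LUMO of partner A at B3LYP-D3(BJ)/def2-SVP, 6.1 eV.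

Now the drawing. C7 carries a methyl group and an acetal ring, and it is doubly bonded to S6, which holds O9; S6 bears the formal positive charge and O9 the formal negative charge. C3 carries a hydrogen, and C5 carries a methylene group with a cyano group on it. Two bonds form, C7-C3 and O9-C5, and C7-S6 drops to a single bond. The triple bond of partner B ends up as the double bond of the new ring, which holds C7, S6, O9, C5 and C3. How long are the forming bonds at the saddle point, how far has each come, and where between the two ends does that point lie?

The optimised saddle point has C7-C3 at 2.16 Å and O9-C5 at 2.22 Å at the transition state and a single imaginary frequency of 424i cm-1. For the next numbers, charges are IAO charges and bond orders are Wiberg bond orders in the IAO basis, at B3LYP-D3(BJ)/def2-SVP. The two new bonds stand at C7-C3 with a bond order of 0.37 at the transition state and O9-C5 with a bond order of 0.26. The bonds that the partners bring along stand at C7-S6 with a bond order of 1.28, C3-C5 with a bond order of 2.48 and S6-O9 with a bond order of 1.15. The two forming bonds have made 31% of their change in bond order on average, and this is an early transition state. Is there a stop along the way? The path runs in one stage, with a synchronicity of 0.81 at the transition state.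

Now the climb. What follows is electronic energy at ωB97M-V/def2-TZVP on geometries from B3LYP-D3(BJ)/def2-SVP in the gas phase, with each barrier counted from the complex of the two partners, wherever nothing else is named. The calculation gives a barrier of 27.4 kcal/mol in electronic energy above the complex of the two partners at ωB97M-V/def2-TZVP//B3LYP-D3(BJ)/def2-SVP in the gas phase. What does it cost to bend each partner into shape for that saddle point? The electronic distortion energy of partner A at B3LYP-D3(BJ)/def2-SVP in the gas phase, 16.2 kcal/mol, is larger than that of partner B, 9.3 kcal/mol. And how does that cost meet the attraction between the partners? The 16.2 kcal/mol of electronic energy to distort partner A, the 9.3 kcal/mol of electronic energy to distort partner B and the electronic interaction energy of -14.2 kcal/mol between them add up to the barrier of 11.3 kcal/mol in electronic energy above the separated molecules at B3LYP-D3(BJ)/def2-SVP in the gas phase. Where does the step end? It ends with a -50.8 kcal/mol reaction energy in electronic energy between the minima at the two ends of the path at ωB97M-V/def2-TZVP//B3LYP-D3(BJ)/def2-SVP in the gas phase.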